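`C/[CH:5]=[CH:2]/[CH:9]=[CH:4]/C=O.C[N:6]=[O:3]>>C[C@H:5]1[CH:2]=[CH:9][C@@H:4](C=O)[N:6](C)[O:3]1`

`C/[CH:5]=[CH:2]/[CH:9]=[CH:4]/Cl.C[N:6]=[O:3]>>C[C@H:5]1[CH:2]=[CH:9][C@@H:4](Cl)[N:6](C)[O:3]1`

The two reactions drawn here belong to one class: read from left to right, each is a hetero-Diels-Alder reaction of a diene with a heterodienophile.

The formyl member and the chloro member share their heterodienophile, nitrosomethane, which carries a methyl group on N6 and has its double bond at N6-O3. They also share the four-carbon chain of the diene, running C5, C2, C9, C4, with double bonds at C2-C5 and C4-C9 and a methyl group on C5. Two bonds form in each reaction: C4-N6 at one end of the chain and C5-O3 at the other. The nitrogen of the nitroso group ends up on C4, and its oxygen on C5. No bond breaks outright. N6-O3 drops to a single bond, and so do C4-C9 and C2-C5, while C9-C2 rises to a double bond. The one change between the two reactions is the group on C4: a formyl group in the formyl member, a chlorine atom in the chloro member. That group sits directly on a reacting atom, the carbon that takes up the new bond to N6. Each product is a six-membered ring of O3, N6, C4, C9, C2 and C5, with oxygen and nitrogen bonded to each other and one ring double bond at C9-C2. The methyl groups stay on N6 and C5, and the formyl group or chlorine atom stays on C4.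

At 1.0 kcal/mol or less a gap counts as too close to call; either member's barrier starts from the separated molecules; the kind of energy and the medium stay the same throughout: electronic energy, in the gas phase; one set of geometries, from B3LYP-D3(BJ)/def2-SVP, serves both levels.

At M06-2X/def2-TZVP the barrier is 15.5 kcal/mol for the formyl member and 12.1 kcal/mol for the chloro member; between the two lies a gap of 3.4 kcal/mol, the chloro member being the lower.

At ωB97M-V/def2-TZVP one finds a barrier of 15.9 kcal/mol for the formyl member and of 12.7 kcal/mol for the chloro member: the chloro member has the lower one, by 3.2 kcal/mol.

Going from M06-2X/def2-TZVP to ωB97M-V/def2-TZVP, the barrier of the formyl member moves by +0.4 kcal/mol, that of the chloro member by +0.6 kcal/mol; with its sign, as the chloro member's barrier less the formyl member's, the gap reads -3.4 kcal/mol and then -3.2 kcal/mol: a move of 0.2 kcal/mol.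

Among 527 counted pairs that 530 reactions of the class form, by size, the median move is 0.5 kcal/mol for a barrier and 0.2 kcal/mol for a gap, and eight gaps of ten move by 0.4 kcal/mol or less; counted over the 379 pairs whose gap is called at M06-2X/def2-TZVP: the same order at ωB97M-V/def2-TZVP in 361, the other order in none, too close to call in 18; this pair is among those counted.

Turning to a further pair of the class, take the gap at M06-2X/def2-TZVP as the estimate of the gap at ωB97M-V/def2-TZVP, usually to within 0.4 kcal/mol; a barrier by itself moves by 0.5 kcal/mol in the median, at least twice as far as a gap (0.2 kcal/mol); these numbers are on the change of level alone, not on how true either level is.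

The gap of this pair moves by 0.2 kcal/mol, which lies within the 0.4 kcal/mol of eight in ten; and the order stands: the lower barrier is the chloro member's at M06-2X/def2-TZVP and at ωB97M-V/def2-TZVP.

How often such an estimate holds was counted on some computed cases of the class; for further cases it may hold less often.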